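The reaction as drawn is `CC[C@@:6]1(c2ccc(Br)cc2)[CH2:9][C:4](=O)[O:3]1>>CC[C:6](c1ccc(Br)cc1)=[CH2:9].O=[C:4]=[O:3]`. Start with the left side. C6 carries an ethyl group and a para-bromophenyl ring, and it is also bonded to the ring oxygen O3. Next to C6 sits C9, a plain methylene with no substituent of its own. Next to C9 comes C4, the carbonyl carbon, which is bonded to O3. The starting material is a four-membered ring. C6 is a stereocentre on the left; on the right it is an alkene carbon.

Reading across the arrow, two bonds must break, C9-C4 and C6-O3. C9-C6 rises to a double bond, which gives the alkene `[CH2:9]=[C:6](CC)c1ccc(Br)cc1` with the ethyl and aryl groups still on C6. O3-C4 rises to a double bond, and C4 leaves with both its oxygens as `O=C=O`. The step drawn here, read from left to right, is a loss of carbon dioxide from a beta-lactone ([2+2] cycloreversion to an alkene).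

What I want to know about this ring is plain. How high is the saddle point between the two sides? And how far does that number differ from one level to the next? The saddle point and the minima on both sides were optimised at B3LYP-D3(BJ)/def2-SVP, and the other levels are single points on those structures. Unless something else is named, an energy here is an electronic energy at B3LYP-D3(BJ)/def2-SVP in the gas phase, and a barrier is counted from the reactant at its lowest located minimum.

Take the first of the two single-point levels: going from B3LYP-D3(BJ)/def2-SVP to M06-2X/def2-TZVP//B3LYP-D3(BJ)/def2-SVP, in electronic energy in the gas phase, raises the barrier, counted from the reactant at its lowest located minimum, by 6.8 kcal/mol. Turning to the second, going from B3LYP-D3(BJ)/def2-SVP to PBE0-D3(BJ)/def2-SVP//B3LYP-D3(BJ)/def2-SVP, in electronic energy in the gas phase, raises the barrier, counted from the reactant at its lowest located minimum, by 5.7 kcal/mol. Now for the height of the saddle point itself: the barrier in electronic energy above the reactant at its lowest located minimum in the gas phase, always with the saddle point and the minima on both sides as optimised at B3LYP-D3(BJ)/def2-SVP, comes to 31.8 kcal/mol at B3LYP-D3(BJ)/def2-SVP, 38.6 kcal/mol at M06-2X/def2-TZVP and 37.5 kcal/mol at PBE0-D3(BJ)/def2-SVP.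

What about the balance across the arrow, the lactone against the alkene and carbon dioxide? For that balance the calculation gives a reaction energy of -7.5 kcal/mol in electronic energy between the separate, relaxed molecules of the two sides at B3LYP-D3(BJ)/def2-SVP in the gas phase. Next comes a reaction energy of -8.3 kcal/mol in electronic energy between the separate, relaxed molecules of the two sides at M06-2X/def2-TZVP//B3LYP-D3(BJ)/def2-SVP in the gas phase. Then comes a reaction energy of -0.6 kcal/mol in electronic energy between the separate, relaxed molecules of the two sides at PBE0-D3(BJ)/def2-SVP//B3LYP-D3(BJ)/def2-SVP in the gas phase.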